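I begin with the drawing: `CC(C)/[CH:2]=[S+:4]/[O-:6].COC(=O)[CH:8]=[CH2:9]>>COC(=O)[C@H:8]1[C@H:2](C(C)C)[S:4][O:6][CH2:9]1`. C2 carries an isopropyl group and a hydrogen, and it is double-bonded to S4. S4 carries O6. On the other partner, C8 carries the methyl ester group, and C9 is a bare methylene end. The step drawn here, read from left to right, is a 1,3-dipolar cycloaddition of a sulfine (a thiocarbonyl oxide) to an alkene. Two bonds must form: C2-C8 forms and O6-C9 forms. C8-C9 drops to a single bond, and C2-S4 drops to a single bond. The product is a five-membered ring.

How hard is this? From the structures one would expect a single, asynchronous transition state with the C2-C8 bond running ahead of the O6-C9 bond. The forecaster judged that the isopropyl group would slightly raise the nucleophilicity of C2. The forecaster reasoned that the exo arrangement would keep the ester group and the sulfine oxygen apart. The forecaster assumed that this arrangement would also give up any stabilizing overlap.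

And the energy of the whole step? The forecaster reasoned that two new sigma bonds would replace one carbon-carbon pi bond and the sulfine pi system. It thought that the weak sulfur-oxygen single bond and the neighbouring ring substituents would take back some of that gain.

Now I need numbers. The level is ωB97M-V/def2-TZVP//B3LYP-D3(BJ)/def2-SVP in the gas phase and the energies are given in electronic energy, unless something else is named; a barrier is counted from the separated molecules. The path computed for this step runs through the exo saddle point. The calculation gives a 16.5 kcal/mol barrier in electronic energy above the separated molecules at ωB97M-V/def2-TZVP//B3LYP-D3(BJ)/def2-SVP in the gas phase. The blind forecast of 11.0 kcal/mol for the barrier in electronic energy above the separated molecules at ωB97M-V/def2-TZVP//B3LYP-D3(BJ)/def2-SVP in the gas phase lies 5.5 kcal/mol under the calculated value.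

I commit to that value and question its zero. A second count of the climb comes out as a 20.7 kcal/mol barrier in electronic energy above the complex of the two partners at ωB97M-V/def2-TZVP//B3LYP-D3(BJ)/def2-SVP in the gas phase.

I turn to the geometry's own method. Counted from the complex of the two partners the barrier in electronic energy at B3LYP-D3(BJ)/def2-SVP in the gas phase is 8.2 kcal/mol higher than counted from the separated molecules. Keep basis-set superposition in mind: with a double-zeta basis, partners that sit close use each other's basis functions, so the complex and the saddle point both come out a few kcal/mol too low relative to the separated molecules.

Next I keep the structures fixed and change the method. With the saddle point and the minima on both sides kept as optimised at B3LYP-D3(BJ)/def2-SVP, the barrier in electronic energy above the separated molecules in the gas phase comes to 4.4 kcal/mol at B3LYP-D3(BJ)/def2-SVP, 15.1 kcal/mol at B3LYP/6-31G(d), 16.0 kcal/mol at M06-2X/def2-TZVP, 19.4 kcal/mol at ωB97X-D/def2-TZVP and 16.5 kcal/mol at ωB97M-V/def2-TZVP. I take the shifts one at a time. In electronic energy in the gas phase, the change from B3LYP-D3(BJ)/def2-SVP to B3LYP/6-31G(d)//B3LYP-D3(BJ)/def2-SVP raises the barrier, counted from the separated molecules, by 10.8 kcal/mol. Next, in electronic energy in the gas phase, the change from B3LYP-D3(BJ)/def2-SVP to M06-2X/def2-TZVP//B3LYP-D3(BJ)/def2-SVP raises the barrier, counted from the separated molecules, by 11.7 kcal/mol. Then, in electronic energy in the gas phase, the change from B3LYP-D3(BJ)/def2-SVP to ωB97X-D/def2-TZVP//B3LYP-D3(BJ)/def2-SVP raises the barrier, counted from the separated molecules, by 15.1 kcal/mol.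

Continuum media come last. Going from the gas phase to a conductor-like polarizable continuum model of acetonitrile at B3LYP-D3(BJ)/def2-SVP, in electronic energy, raises the barrier, counted from the separated molecules, by 3.0 kcal/mol. Next, going from the gas phase to the SMD (solvation model based on density) continuum model of acetonitrile at B3LYP-D3(BJ)/def2-SVP, in electronic energy, raises the barrier, counted from the separated molecules, by 2.4 kcal/mol. Then, going from the gas phase to a conductor-like polarizable continuum model of toluene at B3LYP-D3(BJ)/def2-SVP, in electronic energy, raises the barrier, counted from the separated molecules, by 1.6 kcal/mol. Finally, going from the gas phase to the SMD (solvation model based on density) continuum model of toluene at B3LYP-D3(BJ)/def2-SVP, in electronic energy, raises the barrier, counted from the separated molecules, by 1.7 kcal/mol.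

Now I follow the step to the ring. The step has a -35.0 kcal/mol reaction energy in electronic energy between the separate, relaxed molecules of the two sides at ωB97M-V/def2-TZVP//B3LYP-D3(BJ)/def2-SVP in the gas phase. The blind forecast of -32.0 kcal/mol for the reaction energy in electronic energy between the separate, relaxed molecules of the two sides at ωB97M-V/def2-TZVP//B3LYP-D3(BJ)/def2-SVP in the gas phase lies 3.0 kcal/mol over the calculated value. The path shows a -27.8 kcal/mol reaction energy in electronic energy between the minima at the two ends of the path at ωB97M-V/def2-TZVP//B3LYP-D3(BJ)/def2-SVP in the gas phase. The same path also has a -32.4 kcal/mol reaction energy in electronic energy between the minima at the two ends of the path at B3LYP-D3(BJ)/def2-SVP in the gas phase.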